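Two bonds have to be made in `FC(F)[C:3]#[N+:9][CH2-:4].C[C:8](C)=[N:5]C(F)(F)F>>C[C:8]1(C)[C:3](C(F)F)=[N:9][CH2:4][N:5]1C(F)(F)F`: C3-C8 and C4-N5. C8-N5 drops to a single bond, and C3-N9 drops from a triple to a double bond. The first partner is a chain of three atoms: C3, which carries the difluoromethyl group, then N9 with its positive charge, then C4, the methylene end with its negative charge. In the second partner, C8 bears two methyl groups and is double-bonded to N5, and N5 bears the trifluoromethyl group. C3 and C4 both stand on N9, and C8 is joined to N5, so a ring closes once C3 meets C8 and C4 meets N5. The product carries a ring of five atoms.

The step drawn here, read from left to right, is a 1,3-dipolar cycloaddition of a nitrile ylide to an imine.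

How high is the saddle point on the way to that ring? And what happens to that height as each further term enters, from zero-point energy through enthalpy to free energy, then the treatment of low modes and the standard state? An answer needs a convention: unless the sentence names something else, read every energy as electronic energy at ωB97M-V/def2-TZVP on geometries from B3LYP-D3(BJ)/def2-SVP in the gas phase and every barrier as measured from the complex of the two partners.

For the saddle point of this step, the calculation finds a 9.2 kcal/mol barrier in electronic energy above the complex of the two partners at ωB97M-V/def2-TZVP//B3LYP-D3(BJ)/def2-SVP in the gas phase. The saddle point and the complex stay the same in the next sentences, and only the kind of energy changes. The first term to enter brings a 9.7 kcal/mol barrier in electronic energy with zero-point energy above the complex of the two partners at ωB97M-V/def2-TZVP//B3LYP-D3(BJ)/def2-SVP in the gas phase. Thermal terms then lead to an 8.5 kcal/mol barrier in enthalpy above the complex of the two partners at ωB97M-V/def2-TZVP//B3LYP-D3(BJ)/def2-SVP in the gas phase.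

The quantity of activation that comes next is the reversible work, at fixed temperature and pressure, of carrying the starting species to the saddle point. For this step, that quantity comes out as a 13.1 kcal/mol barrier in free energy (harmonic, 1 atm) above the complex of the two partners at ωB97M-V/def2-TZVP//B3LYP-D3(BJ)/def2-SVP in the gas phase. Replacing the treatment of the low modes leaves an 11.7 kcal/mol barrier in free energy (low modes after Grimme, 1 atm) above the complex of the two partners at ωB97M-V/def2-TZVP//B3LYP-D3(BJ)/def2-SVP in the gas phase. With the standard state changed, the two treatments stand at an 11.7 kcal/mol barrier in free energy (low modes after Grimme, 1 M) above the complex of the two partners at ωB97M-V/def2-TZVP//B3LYP-D3(BJ)/def2-SVP in the gas phase and a 13.1 kcal/mol barrier in free energy (harmonic, 1 M) above the complex of the two partners at ωB97M-V/def2-TZVP//B3LYP-D3(BJ)/def2-SVP in the gas phase.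

What remains is where the step leads. The step shows a reaction energy that comes to -55.4 kcal/mol in electronic energy between the minima at the two ends of the path at B3LYP-D3(BJ)/def2-SVP in the gas phase. The step closes with a reaction energy that comes to -61.1 kcal/mol in electronic energy between the minima at the two ends of the path at ωB97M-V/def2-TZVP//B3LYP-D3(BJ)/def2-SVP in the gas phase.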